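The forecaster saw two drawn molecules, the list of bonds that change, and the level and medium asked for. It saw no geometry, no energy and no bond order. The reaction as drawn is `C/[CH:5]=[O+:3]\[CH2-:2].Cl[CH:9]=[CH2:8]>>C[C@@H:5]1[O:3][CH2:2][CH2:8][C@H:9]1Cl`, and the product `C[C@@H:5]1[O:3][CH2:2][CH2:8][C@H:9]1Cl` holds a five-membered ring with one oxygen. To name the two molecules: partner A is `[CH2-:2]/[O+:3]=[CH:5]\C`, which bears C2, O3 and C5, and partner B is `[CH2:8]=[CH:9]Cl`, which bears C8 and C9. Two bonds form, C2-C8 and C5-C9, and none breaks.

How high would the barrier be? The forecaster reasoned that partner A is a reactive, polarized species with a small frontier gap, so that the intrinsic cost of adding an alkene should be small. It thought that the chlorine on partner B would bring no real acceleration. The forecaster argued that bringing two free molecules into one would cost translational and rotational freedom, and it expected this cost to make up the main part of a free energy barrier.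

How long would the two new bonds be at the saddle point? The forecaster expected them to be unequal. It reasoned that C2 and C8 are the unsubstituted ends of their molecules, so that C2-C8 should be the more advanced bond. The forecaster thought that the methyl group on C5 and the chlorine on C9 would keep C5-C9 clearly longer.

What would the transition state look like? The forecaster reasoned that a very reactive partner A and a strongly exothermic ring closure should give a saddle point close to the reactants, and it expected an early one.

Now the geometry of the endo saddle point. The optimised structure has a C5-C9 distance of 2.66 Å at the transition state. On this bond, the forecast of 2.55 Å for C5-C9 was 0.11 Å too short, which counts as a hit. The other contact comes out as a C2-C8 distance of 2.71 Å. The forecast of 2.22 Å for C2-C8 was 0.49 Å too short. Set side by side, C5-C9 at the transition state, 2.66 Å, is shorter than C2-C8, 2.71 Å. The motion across the saddle point belongs to a single imaginary frequency of 133i cm-1.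

How far have the bonds come at that point? A word on terms is needed here: by bond order is meant the Wiberg bond order in the IAO basis, by charge the IAO charge, at B3LYP-D3(BJ)/def2-SVP. In the calculation, C5-C9 stands at 7% of its change in bond order at the transition state, and C2-C8 stands at 8% of its change in bond order. Within partner B the alkene bond keeps a C9-C8 bond order of 1.79. Regarding the place of the saddle point on the path, the blind forecast that the transition state would be early holds: this is an early transition state.

What does it cost to get there? The convention comes before any energy: barriers are counted from the separated molecules; unless something else is named they are given in free energy (low modes after Grimme, 1 atm), in the gas phase, at ωB97M-V/def2-TZVP//B3LYP-D3(BJ)/def2-SVP. A split of the electronic energy is available, in which the 2.3 kcal/mol of electronic energy to distort partner A, the 1.0 kcal/mol of electronic energy to distort partner B and the electronic interaction energy of -9.2 kcal/mol between them add up to the barrier of -5.9 kcal/mol in electronic energy above the separated molecules at B3LYP-D3(BJ)/def2-SVP in the gas phase. The ring closure itself carries a reaction energy of -79.5 kcal/mol in free energy (low modes after Grimme, 1 atm) between the separate, relaxed molecules of the two sides at ωB97M-V/def2-TZVP//B3LYP-D3(BJ)/def2-SVP in the gas phase. With the thermal terms included, the climb amounts to a barrier of 8.9 kcal/mol in free energy (low modes after Grimme, 1 atm) above the separated molecules at ωB97M-V/def2-TZVP//B3LYP-D3(BJ)/def2-SVP in the gas phase. Against that value, the blind forecast of 18.0 kcal/mol for the barrier in free energy (low modes after Grimme, 1 atm) above the separated molecules at ωB97M-V/def2-TZVP//B3LYP-D3(BJ)/def2-SVP in the gas phase was 9.1 kcal/mol too high.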